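Question: which bonds change in `N#C[C@H:5]1[C:1](=O)[CH:8]=[C:2]1c1ccco1>>N#C/[CH:5]=[C:2](/c1ccco1)[CH:8]=[C:1]=O`, and how is the barrier of this step corrected, with what margin for a further reaction of its class?

As drawn, from left to right, this step is an electrocyclic ring opening of a cyclobutenone to a vinylketene.

The bond to be broken is C1-C5, the single bond between the carbonyl carbon and the ring carbon that bears the cyano group. No bond has to be made between atoms that stand apart in the reactant: the other changes are changes of order within the carbon chain that remains. C1-C8 rises to a double bond, C2-C5 rises to a double bond, and C8-C2 drops to a single bond.

The reactant is a four-membered carbocycle whose ring runs from C1 through C8, C2 and C5 back to C1. C1 is the ketone carbon of the ring, doubly bonded to its oxygen and singly bonded to C5 and C8. C8 bears one hydrogen and is doubly bonded to C2. C2 bears no hydrogen; it carries a furan ring, joined through the furan carbon next to the furan oxygen. C5 is the stereocentre of the molecule and bears one hydrogen and the cyano group.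

The product is an open chain in which C5, C2, C8 and C1 stand in a row. C1 carries double bonds to C8 and to its oxygen, which makes up the ketene unit. C5 and C2 share the new double bond, with the cyano group on C5 and the furan ring on C2 on opposite sides of it.

Both barriers count from the minimum at the reactant end of the path, at B3LYP-D3(BJ)/def2-SVP in the gas phase, with geometries and harmonic frequencies of that level; in this class one molecule passes through the saddle point.

Vibrations keep half a quantum each even at absolute zero: the zero-point energy; its change on the way to the saddle point goes into the barrier.

This reaction's barrier: 20.7 kcal/mol in electronic energy, 19.2 kcal/mol with zero-point energy; the correction is -1.5 kcal/mol.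

96 reactions of the class are counted: their median correction is -1.6 kcal/mol, and four of five run from -1.8 kcal/mol to -1.4 kcal/mol.

Among these reactions a correction of -1.6 kcal/mol brought the electronic barrier to the one with zero-point energy, within a margin of 0.2 kcal/mol, in at least four cases in five.

20.7 kcal/mol less 1.6 kcal/mol leaves 19.1 kcal/mol; computed: 19.2 kcal/mol; the gap, 0.1 kcal/mol, lies inside the margin.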